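A: The problem as set. The step is `CC[C:2]1([OH:6])[NH:7][CH:8]1O>>[H]/[N:7]=[C:2](/CC)[CH:8](O)[OH:6]`. How high is the barrier, and how long are C8-O6, C8-N7 and C2-O6 at the transition state? The convention: what follows is electronic energy at B3LYP-D3/TZVP in the gas phase wherever nothing else is named, with each barrier counted from the reactant as the data set optimised it on its own. The RGD1 data set reports no path followed from this saddle point at a DFT level; it assigned the saddle point to this reaction with a trained classifier; the energies, at B3LYP-D3/TZVP, are the set's own, and the bond orders and charges are ours, at B3LYP-D3(BJ)/def2-SVP on the set's geometries.

B: Read the structures to me.

A: The reactant `CC[C:2]1([OH:6])[NH:7][CH:8]1O` is a three-membered ring of C2, N7 and C8. C2 carries an ethyl group and the hydroxyl oxygen O6. C8 carries a hydrogen and a hydroxyl group of its own. The product `[H]/N=C(/CC)C(O)O` is an open chain.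

B: Which bonds change, then?

A: C8-O6 forms. C8-N7 breaks, which opens the ring. C2-O6 breaks as well. C2-N7 rises to a double bond. The reacting atoms C2, O6, C8 and N7 make a ring of four atoms at the saddle point.

B: What would one say of the barrier from the structures alone?

A: The forecaster reasoned that a strong carbon-oxygen bond must break while its replacement gives little back. It reasoned that nitrogen is a poor leaving group with no outside help in the gas phase. The ethyl group was thought to give only mild stabilisation. Opening the small ring and gaining the double bond to nitrogen should make the product the more stable side, so the forecaster expected a barrier that is high but not extreme.

B: And the number?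

A: The calculation gives a barrier in electronic energy at B3LYP-D3/TZVP in the gas phase (above the reactant as the data set optimised it on its own) that comes to 50.0 kcal/mol. On the height: the blind forecast of 42.0 kcal/mol for the barrier in electronic energy at B3LYP-D3/TZVP in the gas phase (above the reactant as the data set optimised it on its own) came out 8.0 kcal/mol too low.

B: What about the two sides?

A: For the step as a whole the calculation gives a -20.8 kcal/mol reaction energy in electronic energy at B3LYP-D3/TZVP in the gas phase (between the molecules of the two sides, each as the data set optimised it on its own). The way back has a 70.8 kcal/mol reverse barrier in electronic energy at B3LYP-D3/TZVP in the gas phase (above the product as the data set optimised it on its own).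

B: Now the geometry. Where does O6 sit between its two carbons?

A: The forecaster pictured O6 bridging C2 and C8. It expected the old bond to oxygen to be stretched, and it expected the new contact to be the longer of the two.

B: What does the saddle point show?

A: For the three lengths the calculation gives 2.18 Å for C8-O6 and 2.31 Å for C8-N7 and 1.75 Å for C2-O6 at the transition state. On the new bond: the forecast of 2.05 Å for C8-O6 came out 0.13 Å too short, which counts as a hit. On the old bond to oxygen: the forecast of 1.85 Å for C2-O6 came out 0.10 Å too long, which counts as a hit.

B: Lengths of different bond types are awkward to set side by side. Are there bond orders?

A: Yes, with a definition: by bond order is meant the Wiberg bond order in the IAO basis, by charge the IAO charge, at B3LYP-D3(BJ)/def2-SVP on the data set's geometries. The oxygen has a bond order of 0.26 for C8-O6 at the transition state and a bond order of 0.48 for C2-O6. For the ring bond to nitrogen: the bond order of C8-N7 at the transition state, 0.26, is smaller than that of C2-O6, 0.48. The bond that becomes the imine has a bond order of 1.41 for C2-N7 at the transition state.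

B: How far has each bond changed?

A: As shares of the change between reactant and product: C8-N7 has made 77% of its change in bond order, and C2-O6 has made 53% of its change in bond order. For the new bond, C8-O6 has made 25% of its change in bond order. Over the three, the three forming and breaking bonds have made 52% of their change in bond order on average, and the transition state is central.

B: Where does the charge sit in that four-atom ring?

A: The carbons carry a charge of 0.23 e on C8 at the transition state and a charge of 0.26 e on C2. The heteroatoms carry a charge of -0.57 e on N7 and a charge of -0.66 e on O6.

B: Close it.

A: In short: a barrier of 50.0 kcal/mol in electronic energy at B3LYP-D3/TZVP in the gas phase (above the reactant as the data set optimised it on its own); C8-O6 at 2.18 Å and C8-N7 at 2.31 Å and C2-O6 at 1.75 Å at the transition state.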